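In `F[C:3](=[CH2:8])[CH2:6][N:1]=[N+:9]=[N-:4]>>F[C:3]([CH2:8][N:4]=[N+:9]=[N-:1])=[CH2:6]`, one bond has to be made and one broken: N4-C8 forms and N1-C6 breaks. As drawn, from left to right, this step is a [3,3]-sigmatropic shift of an allylic azide (Winstein rearrangement). The molecules on the two sides of this step are the same, though atoms have changed places: the step is degenerate.

What is the reactant? An azide chain of N1, N9 and N4 is bonded through N1 to the methylene carbon C6. C6 is joined to C3, which bears fluorine and has a double bond to the methylene end C8. N9 has the positive formal charge and N4 the negative one.

What is the product? The azide chain is bonded through N4 to C8, and C8 is joined to C3. N1 is the free end of the chain and bears the negative formal charge.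

What happens between the carbons? C6-C3 rises to a double bond, and C3-C8 drops to a single bond. C6 is the methylene end in the product.

The level is B3LYP-D3(BJ)/def2-SVP throughout, and the kind of energy is electronic; each barrier stands above the reactant at its lowest located minimum; every structure stays as optimised in the gas phase; a solvent model changes the energy alone.

For this step the calculation gives a barrier of 27.5 kcal/mol in the gas phase and of 26.8 kcal/mol in a conductor-like polarizable continuum model of toluene; that makes a shift of -0.7 kcal/mol.

Across the 140 steps counted in this class, the median of the shifts is -0.9 kcal/mol, and -1.4 kcal/mol to -0.4 kcal/mol is the span of eight in ten; this step is one of the counted; it lies within that span.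

With a further step of the class in view, the class's rule gives that step's barrier in the conductor-like model of toluene as the one in the gas phase less 0.9 kcal/mol, the margin being 0.5 kcal/mol, the span's greatest distance from the median; the margin is as wide as the shift scatters in the class and says nothing of a model's accuracy; at 0.5 kcal/mol the margin is over half of the median's 0.9 kcal/mol: the rule says which way the barrier shifts rather than how far.

Taking this step as the case, 27.5 kcal/mol less 0.9 kcal/mol is 26.6 kcal/mol, beside 26.8 kcal/mol computed in the conductor-like model of toluene, a distance of 0.2 kcal/mol, inside the margin; had nothing been taken off, 0.7 kcal/mol would lie between the two.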